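`N#CC[N:2]=[N+:4]=[N-:1].COC(OC)[CH:5]=[CH2:7]`

Which bonds have to be made and which broken, among N2-C7, N1-C5, N2-N4 and C7-C5, to pass from one side to the other of `N#CC[N:2]=[N+:4]=[N-:1].COC(OC)[CH:5]=[CH2:7]>>COC(OC)[C@@H:5]1[N:1]=[N:4][N:2](CC#N)[CH2:7]1`? As drawn, from left to right, this step is a 1,3-dipolar cycloaddition of an azide to an alkene.

What are the two molecules? The azide is a chain of three nitrogen atoms, N2, N4 and N1. N2 is joined to N4 by a double bond, and N4 to N1 by another. The middle atom N4 has the formal positive charge and the end atom N1 the formal negative charge. The alkene has two carbons joined by a double bond, C5 and C7.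

What sits at the reacting atoms? N2 carries a methylene group, and that methylene carries the cyano group. N1 and N4 carry no other group. C7 is the methylene end of the alkene, with two hydrogens. C5 has one hydrogen and a carbon substituent that bears two methoxy groups and a hydrogen of its own.

Which atoms meet? The two ends of the azide chain reach the two alkene carbons: N2-C7 forms and N1-C5 forms. At the saddle point the reacting atoms N2, N4, N1, C5 and C7 form a ring of five atoms.

What happens to the old bonds? No bond breaks outright. N2-N4 drops to a single bond, and C7-C5 drops to a single bond. N4 and N1 are drawn with a double bond on both sides.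

What is new in the product? It has a five-membered ring with the two new bonds in it. N2 now bears three single bonds, to N4, C7 and the methylene of the cyano arm. C5 is now a stereocentre, bearing N1, C7, its hydrogen and the methoxy-bearing substituent. The formal charges of the azide are gone.

The geometries come from B3LYP-D3(BJ)/def2-SVP; the barriers, electronic energies in the gas phase, count from the separated molecules.

At B3LYP/def2-SVP this step's barrier is 17.1 kcal/mol, at B3LYP-D3(BJ)/def2-SVP 8.8 kcal/mol: a move by -8.3 kcal/mol.

In its class, 443 steps computed alike, the same change comes to -7.8 kcal/mol in the median and to between -9.4 kcal/mol and -6.3 kcal/mol in eight of ten: this step lies inside that span.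

A next step of this class computed alike: its barrier at B3LYP/def2-SVP plus the class's median, give or take 1.6 kcal/mol, is what to expect at B3LYP-D3(BJ)/def2-SVP: it held in eight of ten or more of these steps.

Tried on this step: 9.3 kcal/mol expected, 8.8 kcal/mol found at B3LYP-D3(BJ)/def2-SVP: off by 0.5 kcal/mol, inside the allowance.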